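Start with what the drawing itself shows, and assume nothing beyond it. The reaction of the oxazol-2-yl member is `C/[N+:8]([CH2-:10])=[CH:4]/[C:9](C)=[O:3].C[C:7]#[C:2]c1ncco1>>C[N:8]1[CH2:10][C:7](C)=[C:2](c2ncco2)[C@@H:4]1[C:9](C)=[O:3]`. In `[CH2-:10]/[N+:8](C)=[CH:4]\[C:9](C)=[O:3]` an acetyl group sits on C4, C10 is a methylene end, and N8 stands between them with its methyl group. In the alkyne `C[C:7]#[C:2]c1ncco1` a methyl group sits on C7 and the oxazol-2-yl ring sits on C2. C4-C2 forms and C10-C7 forms. The cyanomethyl member keeps all of this and carries a cyanomethyl group on C2, in `CC#CCC#N`. What, then, has been changed? One group, on an atom that takes part in a new bond.

What could be said before any energy was known? The forecaster reasoned that the oxazol-2-yl ring would conjugate directly with the alkyne and lower its empty orbital. It reasoned that the ring could also spread out the negative character that would build on C2. The forecaster reasoned that the saturated carbon of the cyanomethyl group would leave its cyano group acting only inductively. The forecaster expected the oxazol-2-yl member to have the lower barrier, and it guessed a definite size for the gap.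

Here the level is ωB97M-V/def2-TZVP//B3LYP-D3(BJ)/def2-SVP in the gas phase, energies are told in electronic energy and a barrier is measured from the complex of the two partners, save where something else is named. On the order of the two barriers, the blind forecast that the oxazol-2-yl member would have the lower barrier holds: the barrier in electronic energy above the complex of the two partners at ωB97M-V/def2-TZVP//B3LYP-D3(BJ)/def2-SVP in the gas phase for the oxazol-2-yl member, 13.5 kcal/mol, is lower than that for the cyanomethyl member, 14.6 kcal/mol. The blind forecast of 3.0 kcal/mol for the gap by which the oxazol-2-yl member would lie below the other, both barriers taken in electronic energy above the complex of the two partners at ωB97M-V/def2-TZVP//B3LYP-D3(BJ)/def2-SVP in the gas phase, came out 1.9 kcal/mol too large, which counts as a hit. Stated from one member to the other, the barrier in electronic energy above the complex of the two partners at ωB97M-V/def2-TZVP//B3LYP-D3(BJ)/def2-SVP in the gas phase of the oxazol-2-yl member lies 1.1 kcal/mol below that of the cyanomethyl member.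

What has to be known about the two transition states? A convention comes first: the bond orders are of Wiberg's kind, in the IAO basis and the charges are IAO charges, at B3LYP-D3(BJ)/def2-SVP. Where on the path does each saddle point stand? The transition state is early in both members. How far have the new bonds C4-C2 and C10-C7 come, and what of the charge on C4? The two members are about the same in the share of its change in bond order that C4-C2 has made, the share of its change in bond order that C10-C7 has made and the charge on C4, all at the transition state.

What of the atom that bears the change? The charge on C2 at the transition state of the cyanomethyl member, -0.09 e, is more positive than that at the transition state of the oxazol-2-yl member, -0.12 e. At C7, the other carbon of the alkyne, the charge on C7 at the transition state of the cyanomethyl member, -0.05 e, is more negative than that at the transition state of the oxazol-2-yl member, -0.02 e. And at the methylene end of the other molecule? The cyanomethyl member shows C10 with a charge of -0.21 e at the transition state of the cyanomethyl member, and the oxazol-2-yl member shows C10 with a charge of -0.23 e at the transition state of the oxazol-2-yl member.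

Where does the step end? The reaction energy in electronic energy between the minima at the two ends of the path at ωB97M-V/def2-TZVP//B3LYP-D3(BJ)/def2-SVP in the gas phase for the cyanomethyl member, -63.2 kcal/mol, and that for the oxazol-2-yl member, -63.3 kcal/mol, are about the same.

One doubt remains: how much of the barrier gap hangs on the level? The cyanomethyl member has a barrier of 13.8 kcal/mol in electronic energy above the complex of the two partners at B3LYP-D3(BJ)/def2-SVP in the gas phase for the cyanomethyl member. The oxazol-2-yl member has a barrier of 13.1 kcal/mol in electronic energy above the complex of the two partners at B3LYP-D3(BJ)/def2-SVP in the gas phase for the oxazol-2-yl member.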